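Which groups sit at the reacting atoms? You can read them off the drawing: `C[N:4]1[C:10](=[O:6])[C:8](=[O:1])[CH:5]=[C:7]1c1ccc(-c2ccco2)cc1>>C/[N:4]=[C:7](\c1ccc(-c2ccco2)cc1)[CH:5]=[C:8]=[O:1].[C-:10]#[O+:6]`. As drawn, from left to right, this step is a loss of carbon monoxide from a pyrrole-2,3-dione to an imidoylketene.

Start with the reactant, `C[N:4]1[C:10](=[O:6])[C:8](=[O:1])[CH:5]=[C:7]1c1ccc(-c2ccco2)cc1`. Its core is a five-membered ring of one nitrogen and four carbons. What does N4 carry? It carries a methyl group, and its two ring partners are C10 and C7. C10 bears O6 as a carbonyl oxygen, and C8 bears O1 in the same way, with C10 and C8 bonded to each other. C5 carries the one hydrogen on the ring and is double-bonded to C7. And C7? It bears the aryl group, a phenyl ring with a furan ring at its para position.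

Now turn to the other side, where you find two molecules. One is the open-chain imidoylketene, `C/[N:4]=[C:7](\c1ccc(-c2ccco2)cc1)[CH:5]=[C:8]=[O:1]`; the other is carbon monoxide, `[C-:10]#[O+:6]`.

Which bonds are gone? N4-C10 breaks and C10-C8 breaks: two bonds, both at C10. O6 is then the sole partner of C10, and the drawing gives that pair a triple bond, with a formal negative charge on C10 and a formal positive charge on O6.

Which bonds are new? No new pair of atoms is joined, and the change lies in the bonds of the chain. N4-C7 rises to a double bond. C5-C7 drops to a single bond. C8-C5 rises to a double bond, and C8 ends up with double bonds to both C5 and O1, the ketene unit of the product.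

All energies are electronic energies in the gas phase; by reaction energy is meant the difference between the separate, relaxed molecules of the two sides; only the level of the energy changes: the geometries are those of B3LYP-D3(BJ)/def2-SVP. This step's reaction energy is 39.0 kcal/mol at B3LYP/def2-SVP and 42.4 kcal/mol at B3LYP-D3(BJ)/def2-SVP; the shift is +3.4 kcal/mol. Among the 226 steps counted for this class, the median shift is +3.9 kcal/mol, with eight of ten between +3.4 kcal/mol and +4.2 kcal/mol; among those counted, this step lies at the lower end of that span. With a further step of this class in hand, the estimate of the reaction energy at B3LYP-D3(BJ)/def2-SVP is the value at B3LYP/def2-SVP plus 3.9 kcal/mol, allowing 0.5 kcal/mol, that span's farthest reach from its median; the margin is on the shift between the two levels alone, not on how accurate either level is. On this step: 39.0 kcal/mol plus 3.9 kcal/mol gives 42.9 kcal/mol, against 42.4 kcal/mol at B3LYP-D3(BJ)/def2-SVP, a gap of 0.5 kcal/mol, inside the margin. This step's reaction energy is better taken from ωB97M-V/def2-TZVP, which on the same geometries gives +31.2 kcal/mol.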